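`[H]/N=[CH:3]/[C:6](=C)C.C[NH:9]N`

The ring in which the bonds change has four atoms at the saddle point: C3, C6, N9 and H9. The step as drawn is `[H]/N=[CH:3]/[C:6](=C)C.C[NH:9]N>>C=[C:6](C)[N:9](C)N.N=[CH2:3]`. In this step, as in every member of its class, a carbon-hydrogen bond forms, a carbon-nitrogen bond forms, a carbon-carbon bond breaks and a hydrogen-nitrogen bond breaks; the members are steps that start from two molecules, all from a public data set and recomputed here. In the steps of one class the same bonds change and the same ones share an atom; the members have at most 10 non-hydrogen atoms.

Which molecules meet? The first has five non-hydrogen atoms and no ring. C3 carries one hydrogen and is double-bonded to a nitrogen that bears a hydrogen of its own, and a single bond links C3 to C6. C6 carries a methyl group and is double-bonded to a methylene end. The second molecule is methylhydrazine, in which N9 carries a methyl group, an amino group and H9.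

Which bonds change between the named atoms? At H9, N9-H9 breaks and H9-C3 forms. At C6, C6-C3 breaks and N9-C6 forms.

What is new in the products? In one product N9 bears C6 where H9 stood, and the alkene carbon C6 carries nitrogen. The other product is methanimine: C3 bears two hydrogens, the former H9 among them, and no carbon.

One level throughout, B3LYP-D3(BJ)/def2-SVP, gas phase, geometries and harmonic frequencies included; in this class two molecules meet at the saddle point; each barrier is taken from the separated molecules. The zero-point energy is the vibrational energy left at absolute zero; the saddle point's share less the starting point's is added to the electronic barrier. This step's barrier is 78.7 kcal/mol in electronic energy and 77.2 kcal/mol with zero-point energy: a correction of -1.5 kcal/mol. Over 88 counted steps of the class: a median correction of -1.9 kcal/mol, -2.9 kcal/mol to -0.5 kcal/mol for four in five; this step's correction lies inside that range. To estimate a further step of this class, take 1.9 kcal/mol off its electronic barrier and expect to be within 1.4 kcal/mol, as for at least four in five counted steps. The rule's answer for this step is 76.8 kcal/mol, the calculated barrier 77.2 kcal/mol; they part by 0.4 kcal/mol: inside the margin.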